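The ring of atoms in which the bonds change is read from the labels of the reaction as drawn: `C=CC[N:4]=[N+:1]=[N-:9].NC(=O)[CH:2]=[CH2:6]>>C=CC[N:4]1[N:1]=[N:9][C@@H:2](C(N)=O)[CH2:6]1`. As drawn, from left to right, this step is a 1,3-dipolar cycloaddition of an azide to an alkene.

Five atoms make up that ring at the saddle point: N4, N1 and N9 from the azide, C2 and C6 from the alkene, closed in the order N4, N1, N9, C2, C6 and back to N4. The azide, `C=CC[N:4]=[N+:1]=[N-:9]`, is allyl azide, a chain of three nitrogens. N1 is the central atom of that chain and carries the formal positive charge, and N9 is its terminal atom and carries the formal negative charge. N4 is the nitrogen bonded to carbon: it bears the allyl group, through the methylene carbon of that group. The alkene, `[CH2:6]=[CH:2]C(N)=O`, is acrylamide, and C2 and C6 are the two carbons of its double bond. C6 is a terminal methylene carbon with two hydrogens. C2 bears one hydrogen and the carboxamide group, whose carbonyl carbon is bonded directly to it.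

Two bonds form in this step. N4-C6 is a new bond, which joins the nitrogen bearing the allyl group to the methylene end of the alkene. N9-C2 is the other new bond, which joins the terminal nitrogen of the azide to the carbon bearing the carboxamide group. The drawing thus fixes one pairing of the two ends of the azide with the two ends of the alkene. No bond breaks as drawn. N4-N1 drops to a single bond. C6-C2 drops to a single bond. N1-N9 is drawn as a double bond on both sides of the arrow, and the drawing alone shows no change there.

The product, `C=CC[N:4]1[CH2:6][C@H:2](C(N)=O)[N:9]=[N:1]1`, holds a five-membered ring of three nitrogens and two carbons, and it carries no formal charges. C2 is a stereocentre in this structure, drawn as one configuration. The carbon-carbon double bond of the allyl group stands unchanged in the product, outside the ring. The ring bears two substituents as drawn: the allyl group on N4 and the carboxamide group on C2, while C6 remains a methylene carbon.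

At B3LYP-D3(BJ)/def2-SVP in the gas phase: electronic energies, counted from the complex of the two partners; a bond's progress is the share made of its change in Wiberg bond order between the path's two ends. 13.9 kcal/mol is the barrier, -24.9 kcal/mol the reaction energy. At the saddle point N4-C6 measures 2.05 Å (bond order 0.38) and N9-C2 measures 2.26 Å (bond order 0.30). 34%: so far, on the mean, the two forming bonds have come at the saddle point; over 434 steps of the class, computed alike, the median is 35%, and the middle eight tenths run from 26% to 39%: this step lies inside that span. These steps split at their median reaction energy, -21.0 kcal/mol: the more downhill half has its saddle points at a median of 34%, the other half at 37%: in this class the bonds have come less far at the saddle points of the more downhill steps; this step is of the more downhill half. Three classes, computed alike and ordered by their median reaction energies, each with that median and, behind it, the median of how far the bonds have come at its saddle points: 222 steps of the kind a diimide reduction of an alkene: -71.4 kcal/mol, 21%; this step's own class, 434 steps: -21.0 kcal/mol, 35%; 409 steps of the kind a retro-hetero-Diels-Alder loss of carbon dioxide from a 3,6-dihydro-2-pyranone to a diene: -0.4 kcal/mol, 53%. Eight of ten or more of the steps of this step's class keep within 9 points of its median; allow for as much on a next step of the class; less far the more downhill that next step is.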